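`CC(C)(N)[N:8]=[C:9]=O.C=[CH2:5]`

Two bonds have to be made in this step, C9-C5 and N8-H5, and one has to be given up: C5-H5 breaks. The reactants are the isocyanate `CC(C)(N)[N:8]=[C:9]=O` and ethene, `C=[CH2:5]`. C9 is the central carbon of the isocyanate group, bonded to N8 on one side and to oxygen on the other; N8 carries the carbon that bears two methyl groups and an amino group. C5 is one of the two carbons of ethene and H5 is a hydrogen attached to it. In the product `C=[CH:5][C:9](=O)[NH:8]C(C)(C)N` the vinyl group is attached through C5 to the carbonyl carbon C9, and the former H5 sits on N8, so the alkene double bond remains as drawn while an amide has been assembled. N8-C9, drawn double in the isocyanate, drops to a single bond in the amide.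

At the saddle point the reacting atoms C5, H5, N8 and C9 form a ring of four atoms. The saddle point and the minima on both sides were optimised at B3LYP-D3(BJ)/def2-SVP in the gas phase; every other level enters as a single point on those geometries.

How high is the barrier for this exchange, and how does the number depend on the level that is named with it? A convention comes before any value: barriers are counted from the separated molecules; unless something else is named they are given in electronic energy, in the gas phase, at B3LYP-D3(BJ)/def2-SVP. For the geometry's own level the calculation finds a barrier of 57.4 kcal/mol in electronic energy above the separated molecules at B3LYP-D3(BJ)/def2-SVP in the gas phase. What does the same functional give once its dispersion correction is left out? The single points yield a barrier of 61.7 kcal/mol in electronic energy above the separated molecules at B3LYP/def2-SVP//B3LYP-D3(BJ)/def2-SVP in the gas phase. On the part of the correction itself, at B3LYP-D3(BJ)/def2-SVP, in electronic energy, the D3(BJ) dispersion term lowers the barrier, counted from the separated molecules, by 4.4 kcal/mol. The remaining level differs in both functional and basis set, and here the result is a barrier of 61.8 kcal/mol in electronic energy above the separated molecules at ωB97M-V/def2-TZVP//B3LYP-D3(BJ)/def2-SVP in the gas phase. As for the shift, set against B3LYP-D3(BJ)/def2-SVP, ωB97M-V/def2-TZVP//B3LYP-D3(BJ)/def2-SVP raises the barrier, counted from the separated molecules, by 4.4 kcal/mol, both in electronic energy in the gas phase.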